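`COC(=O)c1ccc([C:9]2=[C:3](C#N)[C@@H:7]3O[C@H:2]2[CH:6]=[CH:4]3)cc1`

Start with what sits on the ring carbons. The drawn molecule is a bicycle with an oxygen bridge between C7 and C2, and these two bridgehead carbons carry hydrogen and nothing else. C9 carries the aryl ring with its ester group at the far end. C3 sits beside it, carries the cyano group, and shares a double bond with C9. On the other side of the bicycle, C4 and C6 form a plain alkene with hydrogen on each carbon.

The step as drawn: `COC(=O)c1ccc([C:9]2=[C:3](C#N)[C@@H:7]3O[C@H:2]2[CH:6]=[CH:4]3)cc1>>COC(=O)c1ccc(-[c:9]2[c:3](C#N)[cH:7]o[cH:2]2)cc1.[CH:4]#[CH:6]`.

As drawn, from left to right, this step is a retro-Diels-Alder loss of an alkyne from a 7-oxanorbornadiene to a furan.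

C7-C4 and C2-C6 break, and then C4 and C6 leave as the alkyne while the remaining ring atoms stay behind as the furan. What does it cost to pull those two carbons out?

From the drawing alone, a chemist would weigh the price of the alkyne against the gain of the furan. The forecaster reasoned that losing the alkyne would cost energy. The forecaster judged that forming the furan would pay much of that cost back. It expected the balance to end close to even, tilted toward the costly side. It also expected the forming furan to ease the barrier against the hydrocarbon analogue.

For the energies that follow, energies are given in electronic energy at ωB97M-V/def2-TZVP//B3LYP-D3(BJ)/def2-SVP in the gas phase, unless something else is named, and a barrier is counted from the reactant at its lowest located minimum. The calculation finds a barrier of 43.5 kcal/mol in electronic energy above the reactant at its lowest located minimum at ωB97M-V/def2-TZVP//B3LYP-D3(BJ)/def2-SVP in the gas phase. The blind forecast of 35.0 kcal/mol for the barrier in electronic energy above the reactant at its lowest located minimum at ωB97M-V/def2-TZVP//B3LYP-D3(BJ)/def2-SVP in the gas phase was 8.5 kcal/mol too low.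

Now the other kinds of energy for the same saddle point. Zero-point energy is the vibrational energy that every molecule keeps even in its lowest state. Adding it brings a barrier of 40.1 kcal/mol in electronic energy with zero-point energy above the reactant at its lowest located minimum at ωB97M-V/def2-TZVP//B3LYP-D3(BJ)/def2-SVP in the gas phase. Next comes a barrier of 40.8 kcal/mol in enthalpy above the reactant at its lowest located minimum at ωB97M-V/def2-TZVP//B3LYP-D3(BJ)/def2-SVP in the gas phase. Free energy then gives a barrier of 39.3 kcal/mol in free energy (harmonic, 1 atm) above the reactant at its lowest located minimum at ωB97M-V/def2-TZVP//B3LYP-D3(BJ)/def2-SVP in the gas phase. Grimme's handling of the low modes gives a barrier of 39.5 kcal/mol in free energy (low modes after Grimme, 1 atm) above the reactant at its lowest located minimum at ωB97M-V/def2-TZVP//B3LYP-D3(BJ)/def2-SVP in the gas phase. The standard state comes last: the harmonic route shows a barrier of 39.3 kcal/mol in free energy (harmonic, 1 M) above the reactant at its lowest located minimum at ωB97M-V/def2-TZVP//B3LYP-D3(BJ)/def2-SVP in the gas phase, and the Grimme route shows a barrier of 39.5 kcal/mol in free energy (low modes after Grimme, 1 M) above the reactant at its lowest located minimum at ωB97M-V/def2-TZVP//B3LYP-D3(BJ)/def2-SVP in the gas phase.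

That leaves the question of where the step ends up. The geometry method shows a reaction energy of 13.5 kcal/mol in electronic energy between the minima at the two ends of the path at B3LYP-D3(BJ)/def2-SVP in the gas phase. The path has a reaction energy of 15.1 kcal/mol in electronic energy between the minima at the two ends of the path at ωB97M-V/def2-TZVP//B3LYP-D3(BJ)/def2-SVP in the gas phase. The products show a reaction energy of 19.2 kcal/mol in electronic energy between the separate, relaxed molecules of the two sides at ωB97M-V/def2-TZVP//B3LYP-D3(BJ)/def2-SVP in the gas phase. The blind forecast of 5.0 kcal/mol for the reaction energy in electronic energy between the separate, relaxed molecules of the two sides at ωB97M-V/def2-TZVP//B3LYP-D3(BJ)/def2-SVP in the gas phase was 14.2 kcal/mol too low.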